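Start with what is drawn. The diene `[CH2:9]=[CH:5][C:3](=[CH2:1])F` carries a fluorine on C3, an inner carbon, and its two ends, C1 and C9, are plain methylene groups. The alkene partner `C/[CH:6]=[CH:4]/C=O` has the aldehyde group on C4 and a methyl group on C6. Two new bonds are needed: C9-C6 forms and C1-C4 forms. Inside the diene, C5-C3 rises to a double bond that keeps the fluorine, while C9-C5 and C3-C1 drop to single bonds, as does C6-C4 in the alkene partner. The product `C[C@@H]1CC=C(F)C[C@H]1C=O` is a six-membered ring with the methyl group and the aldehyde group on neighbouring carbons. The saddle point is the endo one, with the six reacting atoms in a ring.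

How high is the climb? The forecaster reasoned that the aldehyde group should help the addition. It thought that the methyl group on C6 would get in the way of the new bond at that carbon. The fluorine was expected to help only mildly. The forecaster judged that the methyl group would make this enal slower than one lacking it. For the reaction energy, the forecaster reasoned that trading two pi bonds for two sigma bonds in a cyclohexene should release a lot of energy. It thought that the fluorine, the lost conjugation of the enal and the two neighbouring ring substituents would change this only slightly.

A word on bookkeeping: barriers are counted from the separated molecules; unless something else is named they are given in electronic energy, in the gas phase, at ωB97M-V/def2-TZVP//B3LYP-D3(BJ)/def2-SVP. For this saddle point the calculation gives a barrier of 20.6 kcal/mol in electronic energy above the separated molecules at ωB97M-V/def2-TZVP//B3LYP-D3(BJ)/def2-SVP in the gas phase. On the climb, the blind forecast of 21.0 kcal/mol for the barrier in electronic energy above the separated molecules at ωB97M-V/def2-TZVP//B3LYP-D3(BJ)/def2-SVP in the gas phase was 0.4 kcal/mol too high, which counts as a hit. Across the whole step the two sides are separated by a reaction energy in electronic energy between the separate, relaxed molecules of the two sides at ωB97M-V/def2-TZVP//B3LYP-D3(BJ)/def2-SVP in the gas phase that comes to -42.3 kcal/mol. The blind forecast of -38.0 kcal/mol for the reaction energy in electronic energy between the separate, relaxed molecules of the two sides at ωB97M-V/def2-TZVP//B3LYP-D3(BJ)/def2-SVP in the gas phase was 4.3 kcal/mol too high.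

The same saddle point can be quoted with other numbers. On fixed geometries, the barrier in electronic energy above the separated molecules in the gas phase, always with the saddle point and the minima on both sides as optimised at B3LYP-D3(BJ)/def2-SVP, comes to 13.9 kcal/mol at B3LYP-D3(BJ)/def2-SVP, 18.3 kcal/mol at B3LYP-D3(BJ)/def2-TZVP, 15.2 kcal/mol at PBE0-D3(BJ)/def2-TZVP, 17.5 kcal/mol at ωB97X-D/def2-SVP and 20.6 kcal/mol at ωB97M-V/def2-TZVP. Taking the shifts one by one, set against B3LYP-D3(BJ)/def2-SVP, B3LYP-D3(BJ)/def2-TZVP//B3LYP-D3(BJ)/def2-SVP raises the barrier, counted from the separated molecules, by 4.4 kcal/mol, both in electronic energy in the gas phase. With another functional, set against B3LYP-D3(BJ)/def2-SVP, PBE0-D3(BJ)/def2-TZVP//B3LYP-D3(BJ)/def2-SVP raises the barrier, counted from the separated molecules, by 1.3 kcal/mol, both in electronic energy in the gas phase. In the small basis, set against B3LYP-D3(BJ)/def2-SVP, ωB97X-D/def2-SVP//B3LYP-D3(BJ)/def2-SVP raises the barrier, counted from the separated molecules, by 3.6 kcal/mol, both in electronic energy in the gas phase. Then the medium: going from the gas phase to a conductor-like polarizable continuum model of toluene at B3LYP-D3(BJ)/def2-SVP, in electronic energy, moves the barrier, counted from the separated molecules, by 0.1 kcal/mol, which counts as about the same. Finally, going from the gas phase to a conductor-like polarizable continuum model of acetonitrile at B3LYP-D3(BJ)/def2-SVP, in electronic energy, moves the barrier, counted from the separated molecules, by 0.0 kcal/mol, which counts as about the same.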